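Notes to self on the cycloaddition of `Cl[C:5]([CH:7]=[CH2:6])=[CH2:3]` with `NC(=O)[CH:9]=[CH2:4]`, giving `NC(=O)[C@H:9]1[CH2:3][C:5](Cl)=[CH:7][CH2:6][CH2:4]1`.

Start with what the drawings show. In the diene, C5 carries the chlorine and is double-bonded to the methylene C3; C5 is also joined to C7, which is double-bonded to the methylene C6. In the alkene partner, C9 carries the primary amide group and C4 is a plain methylene end. So the two substituents sit on C5 and C9, and the ends C6 and C4 are unsubstituted.

What has to happen: C6-C4 forms and C3-C9 forms. C6-C7, C5-C3 and C4-C9 each drop to a single bond. C7-C5 rises to a double bond. In the product the amide-bearing C9 is attached to C3, and C3 is attached to the chlorine-bearing C5, so the two groups end up with one ring carbon between their carbons. The product ring has six members as drawn, with one double bond left in it.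

At the saddle point the reacting atoms form a ring of six atoms; the diene is s-cis and the approach is endo. The saddle point and the minima on both sides were optimised at B3LYP-D3(BJ)/def2-SVP, and every other level below is a single point on those structures.

Open questions: how high is the barrier at the geometry's own level, how high at each other level, and what does the reaction energy come to?

Convention: barriers are counted from the separated molecules; unless something else is named they are given in electronic energy, in the gas phase, at B3LYP-D3(BJ)/def2-SVP. At the geometry's own level the step has a barrier in electronic energy above the separated molecules at B3LYP-D3(BJ)/def2-SVP in the gas phase that comes to 11.4 kcal/mol. For the two sides the calculation finds a reaction energy of -48.0 kcal/mol in electronic energy between the separate, relaxed molecules of the two sides at B3LYP-D3(BJ)/def2-SVP in the gas phase.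

Same functional with the other basis set next, which yields a barrier in electronic energy above the separated molecules at B3LYP-D3(BJ)/6-31G(d)//B3LYP-D3(BJ)/def2-SVP in the gas phase that comes to 11.0 kcal/mol. As for the shift, in electronic energy in the gas phase, the change from B3LYP-D3(BJ)/def2-SVP to B3LYP-D3(BJ)/6-31G(d)//B3LYP-D3(BJ)/def2-SVP moves the barrier, counted from the separated molecules, by 0.4 kcal/mol, which counts as about the same.

Now the two levels with the second functional. One of them has a barrier in electronic energy above the separated molecules at PBE0-D3(BJ)/def2-SVP//B3LYP-D3(BJ)/def2-SVP in the gas phase that comes to 9.8 kcal/mol. In electronic energy in the gas phase, the change from B3LYP-D3(BJ)/def2-SVP to PBE0-D3(BJ)/def2-SVP//B3LYP-D3(BJ)/def2-SVP lowers the barrier, counted from the separated molecules, by 1.6 kcal/mol. Its reaction energy is worth noting beside it: a reaction energy of -58.4 kcal/mol in electronic energy between the separate, relaxed molecules of the two sides at PBE0-D3(BJ)/def2-SVP//B3LYP-D3(BJ)/def2-SVP in the gas phase. The other comes with a barrier in electronic energy above the separated molecules at PBE0-D3(BJ)/def2-TZVP//B3LYP-D3(BJ)/def2-SVP in the gas phase that comes to 12.6 kcal/mol. In electronic energy in the gas phase, the change from B3LYP-D3(BJ)/def2-SVP to PBE0-D3(BJ)/def2-TZVP//B3LYP-D3(BJ)/def2-SVP raises the barrier, counted from the separated molecules, by 1.2 kcal/mol.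

Two levels remain. The single point for one of them leaves a barrier in electronic energy above the separated molecules at M06-2X/def2-TZVP//B3LYP-D3(BJ)/def2-SVP in the gas phase that comes to 17.0 kcal/mol. In electronic energy in the gas phase, the change from B3LYP-D3(BJ)/def2-SVP to M06-2X/def2-TZVP//B3LYP-D3(BJ)/def2-SVP raises the barrier, counted from the separated molecules, by 5.6 kcal/mol. Its companion number is a reaction energy of -46.7 kcal/mol in electronic energy between the separate, relaxed molecules of the two sides at M06-2X/def2-TZVP//B3LYP-D3(BJ)/def2-SVP in the gas phase.

For the final level the result is a barrier in electronic energy above the separated molecules at ωB97X-D/def2-TZVP//B3LYP-D3(BJ)/def2-SVP in the gas phase that comes to 19.2 kcal/mol. With it comes a reaction energy of -48.5 kcal/mol in electronic energy between the separate, relaxed molecules of the two sides at ωB97X-D/def2-TZVP//B3LYP-D3(BJ)/def2-SVP in the gas phase. In electronic energy in the gas phase, the change from B3LYP-D3(BJ)/def2-SVP to ωB97X-D/def2-TZVP//B3LYP-D3(BJ)/def2-SVP raises the barrier, counted from the separated molecules, by 7.8 kcal/mol.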